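`C[C:8](=O)[N:9](N)[NH:5][OH:4]`

Look at what sits on the reacting atoms. C8 carries a methyl group and a carbonyl oxygen, and it is bonded to N9. N9 carries an amino group and is bonded to N5, and N5 carries the hydroxyl oxygen O4 with its hydrogen H4. You are reading `C[C:8](=O)[N:9](N)[NH:5][OH:4]>>C[CH:8]=O.[NH2+]=[N:9][NH:5][O-:4]`. What must change? C8-H4 forms, while N9-C8 and O4-H4 break. The pendant amino nitrogen ends up doubly bonded to N9, and O4 is left without its hydrogen.

You have no number yet, only the drawing. What did a forecaster make of these structures? The forecaster judged the hydroxyl group a poor hydrogen donor to a carbonyl carbon and the amide nitrogen a poor leaving group, and it expected a high barrier. The forecaster reasoned that C8 would have to become tetrahedral before N9-C8 could be released. The hydrogen transfer should therefore run ahead of the N9-C8 cleavage. The transition state should sit late, close to the tetrahedral geometry. The motion should separate into a proton-shift stage and then a bond-cleavage stage within a single barrier.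

Now to the calculation. The level is B3LYP-D3(BJ)/def2-SVP in the gas phase and the energies are given in electronic energy, unless something else is named; a barrier is counted from the minimum at the reactant end of the path. By bond order is meant the Wiberg bond order in the IAO basis.

Keep your eye on C8-H4, N9-C8 and O4-H4 as you walk along the path. 49% into the stretch of the path in which the bonds change, the electronic energy at B3LYP-D3(BJ)/def2-SVP in the gas phase stands at 43.2 kcal/mol above the minimum at the reactant end of the path; C8-H4 is 1.95 Å long (bond order 0.09), N9-C8 is 2.10 Å long (0.51), O4-H4 is 0.99 Å long (0.79).

Where does the transition state lie? The transition state comes at 73% of the stretch of the path in which the bonds change. The blind forecast that the transition state would be late does not hold: the three forming and breaking bonds have made 47% of their change in bond order at the transition state, on average: by that measure (under 40% early, over 60% late) it is central; where it lies on the way, in per cent of the stretch, is another measure.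

How high is that pass? The calculation gives a barrier in electronic energy above the minimum at the reactant end of the path at ωB97M-V/def2-TZVP//B3LYP-D3(BJ)/def2-SVP in the gas phase that comes to 59.6 kcal/mol. The path itself carries a barrier in electronic energy above the minimum at the reactant end of the path at B3LYP-D3(BJ)/def2-SVP in the gas phase that comes to 50.0 kcal/mol. The blind forecast of 48.0 kcal/mol for the barrier in electronic energy above the minimum at the reactant end of the path at B3LYP-D3(BJ)/def2-SVP in the gas phase came out 2.0 kcal/mol too low, which counts as a hit.

Do the bonds change together or one after the other? Along the path N9-C8 changes before O4-H4, and along the path C8-H4 and O4-H4 change together. N9-C8 is half changed at 42% of the stretch of the path in which the bonds change, and O4-H4 is half changed at 78% of that stretch. At the saddle point itself, N9-C8 is further along than C8-H4 at the transition state. On the sequence, the blind forecast that C8-H4 would change before N9-C8 along the path does not hold: along the path C8-H4 lags behind N9-C8. As for the shape of the path, the forecast that the path would run in two stages does not hold: along the path the bonds change in one stage.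

Now go on to H4 between C8 and O4, and to N9-C8. 97% into the stretch of the path in which the bonds change, the electronic energy at B3LYP-D3(BJ)/def2-SVP in the gas phase stands at 24.3 kcal/mol above the minimum at the reactant end of the path; C8-H4 is 1.11 Å long (bond order 0.83), N9-C8 is 2.55 Å long (0.04), O4-H4 is 1.64 Å long (0.09).

The point at 97% of that stretch is not the path's end: its energy stands 23.6 kcal/mol above the minimum at the product end of the path. The step has a reaction energy in electronic energy between the minima at the two ends of the path at B3LYP-D3(BJ)/def2-SVP in the gas phase that comes to 0.7 kcal/mol.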